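Student: If I see only the two structures, how high would I put the barrier of this ring closure, and what does its transition state look like?

Tutor: Let us follow somebody who tried just that. The forecaster thought at once of a cycloaddition of a three-atom unit onto a double bond. To keep the names straight, partner A is `CN(C)C(=O)[CH:1]=[N+:2]=[N-:9]`, which bears C1, N2 and N9, and partner B is `[CH2:3]=[C:7](C)[N+](=O)[O-]`, which bears C3 and C7. The whole change is `CN(C)C(=O)[CH:1]=[N+:2]=[N-:9].C[C:7]([N+](=O)[O-])=[CH2:3]>>CN(C)C(=O)[C@H:1]1[N:2]=[N:9][C@@:7](C)([N+](=O)[O-])[CH2:3]1`. As drawn, C1-C3 forms and N9-C7 forms, so a ring of five atoms closes, and C3-C7 and C1-N2 each drop to a single bond. C7 carries a methyl group and a nitro group, while C3 is a methylene end. C1 carries the dimethylamide group.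

From the structures one would expect the two new bonds to develop unequally. The forecaster reasoned that C1 should be the nucleophilic end of its molecule, though it thought that the amide carbonyl would temper this. It reasoned that the nitro group should make the methylene end C3 the electrophilic site of the alkene. C1-C3 was therefore expected to be short at the saddle point. The forecaster thought that N9-C7 would still be long there, since it would have to form to a carbon bearing both a methyl and a nitro group. On the energy, the forecaster argued that the electronic cost should be small for such a pair, but that it expected the joining of two molecules into one cyclic arrangement to cost entropy. The free-energy barrier should then lie above the enthalpic one. Weighing one short bond against one long bond, the forecaster judged that the transition state would stand in the middle of the path.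

Now to the calculation, geometry before energy. In the optimised saddle point the reacting atoms form a ring of five atoms, with the amide carbonyl s-trans to the C1-N2 bond, and the structure has a single imaginary frequency of 433i cm-1. The carbon-carbon contact comes out as C1-C3 measuring 2.12 Å at the transition state. The forecast of 2.15 Å for C1-C3 came out 0.03 Å too long, which counts as a hit. At the other end of the ring, the computed structure shows N9-C7 measuring 2.37 Å. For this contact, the forecast of 2.75 Å for N9-C7 came out 0.38 Å too long. For scale, the finished ring has C1-C3 measuring 1.54 Å at the product end of the path and N9-C7 measuring 1.51 Å.

Distances are one way to ask how far the bonds have come; bond orders are another. A word on definitions: the bond orders are of Wiberg's kind, in the IAO basis and the charges are IAO charges, at B3LYP-D3(BJ)/def2-SVP. By that count, C1-C3 has covered 42% of the way to its product bond order at the transition state, and N9-C7 has covered 23% of the way to its product bond order. In the motion across the saddle point, C1-C3 makes up 67% of the stretching of the two forming bonds in the imaginary mode. Across both bonds, on average the two forming bonds stand at 33% of their change in bond order at the transition state. As to where on the path the saddle point stands, the blind forecast that the transition state would be central does not hold: the transition state is early.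

What does it cost to get there? The convention comes before any value: what follows is free energy (harmonic, 1 atm) at ωB97M-V/def2-TZVP on geometries from B3LYP-D3(BJ)/def2-SVP in the gas phase wherever nothing else is named, with each barrier counted from the separated molecules. The electronic part can be split between the two molecules. Bending the three-atom unit takes 22.6 kcal/mol of electronic energy to distort partner A into its transition-state shape at B3LYP-D3(BJ)/def2-SVP in the gas phase. The alkene needs 9.1 kcal/mol of electronic energy to distort partner B into its transition-state shape at B3LYP-D3(BJ)/def2-SVP in the gas phase. Against these stands an electronic interaction energy of -24.0 kcal/mol between the two distorted partners at the transition state at B3LYP-D3(BJ)/def2-SVP in the gas phase. The result of that split is a barrier of 7.6 kcal/mol in electronic energy above the separated molecules at B3LYP-D3(BJ)/def2-SVP in the gas phase. The ring itself is reached with a -12.6 kcal/mol reaction energy in free energy (harmonic, 1 atm) between the separate, relaxed molecules of the two sides at ωB97M-V/def2-TZVP//B3LYP-D3(BJ)/def2-SVP in the gas phase. And for the climb you asked about, the calculation finds a barrier of 28.9 kcal/mol in free energy (harmonic, 1 atm) above the separated molecules at ωB97M-V/def2-TZVP//B3LYP-D3(BJ)/def2-SVP in the gas phase. Set beside that value, the blind forecast of 23.0 kcal/mol for the barrier in free energy (harmonic, 1 atm) above the separated molecules at ωB97M-V/def2-TZVP//B3LYP-D3(BJ)/def2-SVP in the gas phase came out 5.9 kcal/mol too low.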